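`CC(=O)[N:4]=[S@@:7](c1ccccc1Cl)[CH2:1][C:3](C)=[CH2:8]`

The bonds to be made and broken are C8-N4 and C1-S7, in the reaction `CC(=O)[N:4]=[S@@:7](c1ccccc1Cl)[CH2:1][C:3](C)=[CH2:8]>>CC(=O)[N:4]([CH2:8][C:3](C)=[CH2:1])[S:7]c1ccccc1Cl`. As drawn, from left to right, this step is a [2,3] rearrangement of an allyl sulfilimine to an N-allyl sulfenamide.

On the reactant side the molecule is a sulfilimine. S7 is a stereocentre as drawn and carries three groups: N4 through a double bond, the methylene carbon C1, and a chlorophenyl group with its chlorine on the ring carbon next to the one bound to sulfur. N4 has two neighbours, S7 and the carbonyl carbon of an acetyl group. C1 is bonded to C3, which bears a methyl group and is double-bonded to the terminal methylene carbon C8.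

On the product side the molecule is a sulfenamide, in which C8-N4 is a new bond and C1-S7 is lost. N4 has three neighbours: S7, the acetyl carbonyl carbon and C8. S7 has two neighbours, N4 and the chlorophenyl group, and the sulfur-nitrogen link is drawn single. C3-C1 rises to a double bond, which makes C1 a terminal methylene carbon. C8-C3 drops to a single bond, and C8 is a methylene carbon between N4 and C3.

All energies are electronic energies in the gas phase; one set of geometries, optimised at B3LYP-D3(BJ)/def2-SVP, serves both levels; reaction energies are differences between the reactant and the product, each at its lowest located minimum. This step's reaction energy is -26.2 kcal/mol at M06-2X/def2-TZVP and -24.6 kcal/mol at ωB97M-V/def2-TZVP, a shift of +1.6 kcal/mol. Within the class, over 70 counted steps, the same change of level shifts the reaction energy by +1.2 kcal/mol in the median, by +0.4 kcal/mol to +1.8 kcal/mol in eight of ten; this step is among those counted and lies inside that span. Given a further step of the class, add 1.2 kcal/mol to its reaction energy at M06-2X/def2-TZVP to estimate the one at ωB97M-V/def2-TZVP, usually to within 0.8 kcal/mol (how far that span reaches from its median); it is the shift's spread that the margin measures: how near either level comes to the true value is another matter; 0.8 kcal/mol of margin on a median of 1.2 kcal/mol is more than half: what carries to a further step is the direction of the shift more than its size. This step by the rule: -26.2 kcal/mol plus 1.2 kcal/mol comes to -25.0 kcal/mol; at ωB97M-V/def2-TZVP the calculation gives -24.6 kcal/mol; the two values lie 0.4 kcal/mol apart, inside the margin; if the 1.2 kcal/mol is left out, the gap comes to 1.6 kcal/mol.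

How often such an estimate holds was counted on some computed cases of the class; for further cases it may hold less often.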